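`NC(=O)[CH:6]=[CH2:2].Fc1c(F)c(F)c([C:10](=[O:4])[O:8][OH:7])c(F)c1F`

Which bonds have to be made and broken at C2, C6, O7 and H7 in `NC(=O)[CH:6]=[CH2:2].Fc1c(F)c(F)c([C:10](=[O:4])[O:8][OH:7])c(F)c1F>>NC(=O)[C@H:6]1[CH2:2][O:7]1.Fc1c(F)c(F)c([C:10]([OH:4])=[O:8])c(F)c1F`?

As drawn, from left to right, this step is an epoxidation of an alkene by a peracid (the Prilezhaev reaction).

Three bonds have to form: C2-O7, C6-O7 and H7-O4. Two have to break: O7-H7 and O7-O8. Three further bonds change their order, and the drawn structures show each of these changes. C2-C6 drops to a single bond, C10-O4 drops to a single bond, and O8-C10 rises to a double bond.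

Now take the two molecules in turn. The alkene is acrylamide, `[CH2:2]=[CH:6]C(N)=O`, and its double bond joins C2 and C6. C2 is a methylene end, bearing two hydrogens. C6 bears one hydrogen and the amide group, whose carbonyl carbon carries an unsubstituted amino nitrogen. No bond of the amide group changes in this step.

The peracid is pentafluoroperbenzoic acid, `[O:4]=[C:10]([O:8][OH:7])c1c(F)c(F)c(F)c(F)c1F`. Its benzene ring carries five fluorines, and its sixth ring carbon carries C10. C10 is double-bonded to O4 and single-bonded to O8. O8 is bonded to O7, and O7 bears H7. O7 is therefore the outer oxygen of the chain. It leaves the peracid for the alkene, and H7 passes to O4 within the same molecule.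

Two things are new on the product side. In `NC(=O)[C@H:6]1[CH2:2][O:7]1`, C2, C6 and O7 make up a three-membered ring, and C6, with the amide group on it, is a stereocentre as drawn. In `[O:8]=[C:10]([OH:4])c1c(F)c(F)c(F)c(F)c1F`, pentafluorobenzoic acid, C10 carries O8 as its carbonyl oxygen and O4 as a hydroxyl oxygen bearing the former H7.

Geometries from B3LYP-D3(BJ)/def2-SVP; on them electronic energies in the gas phase, barriers from the separated molecules.

This step's barrier is 11.3 kcal/mol at B3LYP-D3(BJ)/def2-SVP and 12.6 kcal/mol at B3LYP-D3(BJ)/def2-TZVP: it moves by +1.3 kcal/mol.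

Eight of ten of the 149 steps of its class computed alike show a move between +0.8 kcal/mol and +3.1 kcal/mol, with a median of +1.9 kcal/mol: this step lies inside that span.

A next step of this class computed alike: its barrier at B3LYP-D3(BJ)/def2-SVP plus the class's median, give or take 1.2 kcal/mol, is what to expect at B3LYP-D3(BJ)/def2-TZVP: it held in eight of ten or more of these steps.

Held against this step: the sum, 13.2 kcal/mol, lies 0.6 kcal/mol from the barrier at B3LYP-D3(BJ)/def2-TZVP, 12.6 kcal/mol: inside the allowance.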